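Two bonds have to be made in `Br[C:6]#[N+:4][O-:2].COC(=O)[CH:3]=[C:7](C)C>>COC(=O)[C@@H:3]1[O:2][N:4]=[C:6](Br)[C:7]1(C)C`: C6-C7 and O2-C3. C6 carries the bromine and is drawn triply bonded to N4, which in turn carries O2. C3 bears the ester group, C7 bears two methyl groups, and a double bond joins the two. In the product C7-C3 drops to a single bond, C6-N4 is drawn double, and a ring of five atoms closes through C3, O2, N4, C6 and C7. The step drawn here, read from left to right, is a 1,3-dipolar cycloaddition of a nitrile oxide to an alkene.

How high is the barrier of this step? Which kind of energy is being quoted, and from which starting point is it counted? The setting, unless another is named: electronic energy, ωB97M-V/def2-TZVP//B3LYP-D3(BJ)/def2-SVP, the gas phase, with a barrier measured from the separated molecules. The step faces a barrier of 12.4 kcal/mol in electronic energy above the separated molecules at ωB97M-V/def2-TZVP//B3LYP-D3(BJ)/def2-SVP in the gas phase. Zero-point energy comes in next, and the step then has a barrier of 13.1 kcal/mol in electronic energy with zero-point energy above the separated molecules at ωB97M-V/def2-TZVP//B3LYP-D3(BJ)/def2-SVP in the gas phase. Enthalpy comes after it, with a barrier of 12.3 kcal/mol in enthalpy above the separated molecules at ωB97M-V/def2-TZVP//B3LYP-D3(BJ)/def2-SVP in the gas phase.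

The free energy of activation is the difference in Gibbs free energy between the transition state and its starting point, the quantity that enters a rate expression. Its harmonic form stands at a barrier of 26.0 kcal/mol in free energy (harmonic, 1 atm) above the separated molecules at ωB97M-V/def2-TZVP//B3LYP-D3(BJ)/def2-SVP in the gas phase. At B3LYP-D3(BJ)/def2-SVP in the gas phase, free energy (harmonic, 1 atm) in place of electronic energy raises the barrier, counted from the separated molecules, by 13.6 kcal/mol. Grimme's treatment of the low modes then brings a barrier of 25.9 kcal/mol in free energy (low modes after Grimme, 1 atm) above the separated molecules at ωB97M-V/def2-TZVP//B3LYP-D3(BJ)/def2-SVP in the gas phase. The standard state is the remaining choice. On the molar state, the harmonic form stands at a barrier of 24.1 kcal/mol in free energy (harmonic, 1 M) above the separated molecules at ωB97M-V/def2-TZVP//B3LYP-D3(BJ)/def2-SVP in the gas phase. With the low modes treated as before, the step has a barrier of 24.0 kcal/mol in free energy (low modes after Grimme, 1 M) above the separated molecules at ωB97M-V/def2-TZVP//B3LYP-D3(BJ)/def2-SVP in the gas phase.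

Every barrier so far counts from the separated molecules. The two partners also meet in a complex at the reactant end of the path, and that minimum is a starting point of its own. From there the step has a barrier of 17.2 kcal/mol in electronic energy above the complex of the two partners at ωB97M-V/def2-TZVP//B3LYP-D3(BJ)/def2-SVP in the gas phase. The same saddle point, on that zero, stands at a barrier of 19.4 kcal/mol in free energy (low modes after Grimme, 1 M) above the complex of the two partners at ωB97M-V/def2-TZVP//B3LYP-D3(BJ)/def2-SVP in the gas phase.

How far apart do the two zeros lie? Counted from the complex of the two partners the barrier in electronic energy at B3LYP-D3(BJ)/def2-SVP in the gas phase is 6.9 kcal/mol higher than counted from the separated molecules. Keep basis-set superposition in mind: with a double-zeta basis, partners that sit close use each other's basis functions, so the complex and the saddle point both come out a few kcal/mol too low relative to the separated molecules.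

The remaining question is where the step leads. The step has a reaction energy of -36.5 kcal/mol in electronic energy between the minima at the two ends of the path at B3LYP-D3(BJ)/def2-SVP in the gas phase. The calculation reports a reaction energy of -47.4 kcal/mol in electronic energy between the minima at the two ends of the path at ωB97M-V/def2-TZVP//B3LYP-D3(BJ)/def2-SVP in the gas phase.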